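Which bonds have to be made and broken in `CC(C)O[CH2:3][CH2:5][S@@:4](C)=[O:1]>>CC(C)O[CH:3]=[CH2:5].C[S:4][OH:1]`, and what is each molecule on the two sides?

As drawn, from left to right, this step is a sulfoxide syn elimination.

H3-O1 forms, while H3-C3 and C5-S4 break. C3-C5 rises to a double bond. The reactant is one open-chain molecule, a methyl sulfoxide in which S4 is a stereocentre as drawn. S4 stands on C5, and C5 is joined to C3, which bears an isopropoxy group. C3 and C5 are both methylene carbons, and H3 is one of the two hydrogens on C3. The product side holds two molecules. One is isopropyl vinyl ether, `[CH2:5]=[CH:3]OC(C)C`, with the ether oxygen on C3 and C5 as the methylene end. The other is methanesulfenic acid, `C[S:4][OH:1]`, in which O1 carries the former H3. O1 is drawn with a double bond to S4 in the sulfoxide and with a single bond to S4 in the acid. S4 bears no stereo mark in the acid.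

Both reaction energies are differences between the separate, relaxed molecules of the two sides, product side less reactant side; everything here is at B3LYP-D3(BJ)/def2-SVP in the gas phase, the geometries and harmonic frequencies too; the class is one in which one molecule becomes two; 298.15 K, every species an ideal gas at 1 atm. This step's reaction energy: 6.7 kcal/mol in electronic energy, -8.4 kcal/mol in free energy; the correction is -15.1 kcal/mol. By itself the entropy term is -13.1 kcal/mol: each of the two products has translation and rotation of its own, where the one reactant had a single share; the rest of the correction, -2.0 kcal/mol, is zero-point energy and thermal enthalpy. Whatever the class, over 8,144 computed steps in which one molecule becomes two, the largest with 24 non-hydrogen atoms, the median of the corrections is -15.1 kcal/mol and four in five fall between -17.1 kcal/mol and -13.3 kcal/mol; without a class to go by, the estimate is the electronic reaction energy less 15.1 kcal/mol, give or take 2.0 kcal/mol. That margin comes from the steps counted, most of which lose a small molecule, and does not hold for every class: many steps that split a molecule take off about 18 kcal/mol. Among 93 counted steps of this class the median correction is -15.5 kcal/mol; -17.1 kcal/mol to -14.4 kcal/mol holds four in five; the step told here stands inside that range. For a further step of the class: take 15.5 kcal/mol off its electronic reaction energy to obtain the one in free energy; margin 1.6 kcal/mol (how far that range reaches from its median); such a margin covers the correction alone and says nothing of how accurate either reaction energy is. On this step the rule by the count of molecules gives -8.4 kcal/mol, which is the computed value to the tenth. With the class's median instead, 6.7 kcal/mol less 15.5 kcal/mol makes -8.8 kcal/mol, 0.4 kcal/mol away from the computed -8.4 kcal/mol, inside the class's margin of 1.6 kcal/mol; the nearer estimate is the coarser one.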